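Which bonds have to be made and broken in `Fc1ccc([C:3]#[N+:2][CH2-:5])cc1.C[C@@H](Br)[CH:4]=[O:9]>>C[C@@H](Br)[C@@H:4]1[C:3](c2ccc(F)cc2)=[N:2][CH2:5][O:9]1`?

C3-C4 and C5-O9 have to be made, and these are the two new bonds on the product side. No pair of atoms comes apart, so no bond is lost outright. What gives way is the carbonyl double bond: C4-O9 drops to a single bond.

The step drawn here, read from left to right, is a 1,3-dipolar cycloaddition of a nitrile ylide to a carbonyl group.

Let us take the molecules one at a time. On the left stands the ylide, an open chain of three reacting atoms. C3 carries a para-fluorophenyl group and is triply bonded to N2, which bears a formal positive charge. N2 is bonded to C5, a methylene end with a formal negative charge.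

Its partner is an aldehyde. C4 carries one hydrogen, is doubly bonded to O9, and is joined to a carbon that holds bromine, a methyl group and a hydrogen. That carbon is a stereocentre as drawn.

On the right stands one neutral molecule, a five-membered ring made up of C4, C3, N2, C5 and O9. The carbon-nitrogen triple bond of the ylide appears there as a carbon-nitrogen double bond, and the para-fluorophenyl group sits on the doubly bonded ring carbon. C4 now bears four different neighbours: hydrogen, O9, C3 and the bromine-bearing carbon. The product is drawn with a defined configuration at this new stereocentre.

Only the level of the energy changes: the geometries are those of B3LYP-D3(BJ)/def2-SVP; the energies are electronic, in the gas phase; a reaction energy is the difference between the separate, relaxed molecules of the two sides. For this step the calculation gives a reaction energy of -57.0 kcal/mol at B3LYP-D3(BJ)/def2-SVP and of -63.5 kcal/mol at ωB97M-V/def2-TZVP; the shift is -6.5 kcal/mol. Among the 51 steps counted for this class, the shift has its median at -6.0 kcal/mol; -6.5 kcal/mol to -5.2 kcal/mol holds eight of ten; this step is among those counted and lies at the lower end of that span. With a further step of this class in hand, take 6.0 kcal/mol off the value at B3LYP-D3(BJ)/def2-SVP, and the result estimates its reaction energy at ωB97M-V/def2-TZVP, give or take 0.8 kcal/mol, as far as that span reaches from the median; the margin tells how well the one level can stand in for the other in this class, not how accurate either is. This step by the rule: -57.0 kcal/mol less 6.0 kcal/mol comes to -63.0 kcal/mol; the calculation at ωB97M-V/def2-TZVP has -63.5 kcal/mol; 0.5 kcal/mol apart, inside the margin.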